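A: Start with the bonds at copper and at the aryl bromide in this step, where a bromophenyl quinoxaline dioxide with a nitrile group meets a copper complex: `N#Cc1c(-c2cc[c:2]([Br:3])cc2)[n+]([O-])c2ccccc2[n+]1[O-].[Cu:4]<-1(<-[n]2ccc(C(C)(C)C)cc2-c2[n]1ccc(C(C)(C)C)c2)[N:1]1CCCC1=O>>[Cu:4]<-1(<-[n]2ccc(cc2-c2cc(cc[n]21)C(C)(C)C)C(C)(C)C)([Br:3])([N:1]1CCCC1=O)[c:2]1ccc(-c2c([n+]([O-])c3ccccc3[n+]2[O-])C#N)cc1`. As the drawing has it, Cu4-C2 and Cu4-Br3 form while C2-Br3 breaks.

B: What kind of step is this?

A: The drawing shows an oxidative addition of an aryl halide to a neutral copper complex.

B: Where do the moving atoms sit?

A: C2 belongs to a benzene ring and carries Br3, and the opposite ring carbon joins the quinoxaline, whose ring nitrogens each bear an oxygen. Energies and structures come from OrbMol v2, which is a neural network potential.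

B: And what sits on the metal?

A: In the starting complex Cu4 holds di-tert-butylbipyridine and a deprotonated pyrrolidinone. Each pyridine ring of the bipyridine carries a tert-butyl group, and N1 sits in the lactam ring beside the carbonyl carbon.

B: The drawing shows two separate molecules. How do they lie at the start?

A: At the start the two drawn molecules lie together as a single complex. At the start the aryl halide lies beside the complex and is not bound to Cu4, so the barrier holds its whole approach.

B: Which spin state did you use?

A: The complex was taken as a singlet throughout.

B: How do the changing bonds read along the way?

A: C2-Br3 stands at 2.24 Å at the saddle, against 1.89 Å at the start and 2.93 Å at the end. Cu4-C2 runs from 2.03 Å at the transition state to 1.89 Å at the end. Cu4-Br3 goes from 2.36 Å in the transition structure to 2.31 Å at the end.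

B: And the atoms around the metal?

A: The angle C2-Cu4-Br3 passes from 61° at the transition state to 88° at the end. The angle N1-Cu4-C2 is 93° in the transition structure and 82° at the end. At the saddle point Cu4-N1 is 1.94 Å, at the end 1.88 Å.

B: What about the energies?

A: OrbMol v2 was fitted to ωB97M-V/def2-TZVPD; a small network trained at that level on similar steps corrected the electronic energies. Zero-point energy is left out of the electronic energies. The measure is gas-phase electronic energy, from the starting form, unless said otherwise. This step has a barrier that comes to 22.9 kcal/mol in electronic energy. The start is one located arrangement of the partners, in one conformer, which need not be the lowest. The step ends 14.1 kcal/mol above its start in electronic energy.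

B: How much does it take to return from the end?

A: That takes 8.8 kcal/mol in electronic energy for the reverse step.

B: And the free energy?

A: Thermal terms were taken from the potential without the correction. Those terms give a free energy barrier of 22.7 kcal/mol at 298 K and one atmosphere (Grimme's treatment of low modes). The free energy of the step at 298 K comes to 12.5 kcal/mol.

B: What about the rest of the cycle?

A: Just this step of the cycle was computed. Copper holds one nitrogen of the chelating ligand only loosely at the end of this step.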